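In `[CH3:3][OH:5].C/[N:4]=[CH:1]/C1CC1>>[CH2:3]=[O:5].C[NH:4][CH2:1]C1CC1`, the bonds to be made are H3-C1 and H5-N4, and the bonds to be broken are H3-C3 and O5-H5. As drawn, from left to right, this step is an uncatalysed transfer of two hydrogens from an alcohol to an imine.

What are you looking at on the left? The alcohol is methanol: a single carbon, C3, is bonded to O5 and carries three hydrogens, and one of those three is H3. O5 carries H5 and has no other bond beyond the one to C3. The imine has its double bond between C1 and N4. N4 bears a methyl group and no hydrogen. C1 bears one hydrogen and a cyclopropyl group. That cyclopropyl group is a three-membered carbon ring, and none of its bonds stands among those that change. Neither molecule carries a formal charge.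

So where does each hydrogen end up? H3 is bonded to carbon on both sides of the arrow: it leaves C3 and lands on C1. H5 is bonded to a heteroatom on both sides: it leaves O5 and lands on N4. Notice the pairing: the carbon of the alcohol hands its hydrogen to the carbon of the imine, and the oxygen hands its hydrogen to the nitrogen. Each molecule is touched at two neighbouring atoms, C3 and O5 in the alcohol, C1 and N4 in the imine.

What is new on the right? C3-O5 rises to a double bond, which gives formaldehyde, with C3 bearing its two remaining hydrogens and O5 bearing none. C1-N4 drops to a single bond, which gives an amine: N4 now bears the former H5, and C1 now bears the former H3 beside its old hydrogen.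

Barriers from the separated molecules, in electronic energy, in the gas phase, on geometries optimised at B3LYP-D3(BJ)/def2-SVP. Between M06-2X/def2-TZVP and ωB97M-V/def2-TZVP this step's barrier moves by -0.3 kcal/mol: from 31.5 kcal/mol to 31.2 kcal/mol. Over 76 steps of the class, computed alike, that change has a median of -0.2 kcal/mol; its middle eight tenths run from -0.6 kcal/mol to +0.1 kcal/mol: this step lies inside that span. A small median move, -0.2 kcal/mol: what counts on a next step of this class computed alike is the allowance, 0.4 kcal/mol around the barrier at M06-2X/def2-TZVP with the median added: it held in eight of ten or more of these steps. This step's own sum, 31.3 kcal/mol, misses its barrier at ωB97M-V/def2-TZVP by 0.1 kcal/mol: within the allowance; with nothing added the two barriers lie 0.3 kcal/mol apart; this step is itself among the 76 steps counted.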